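`N[N:2]([C:5](O)=[O:1])[CH3:7]`

A: Start with what sits on the reacting atoms. N2 carries the methyl group C7, an amino group and the carbon C5. C5 carries a hydroxyl group and is double-bonded to O1, which has no other neighbour.

B: And the other side of the arrow?

A: The whole step is `N[N:2]([C:5](O)=[O:1])[CH3:7]>>N/[N:2]=[C:5](\O)[O:1][CH3:7]`. On the right the methyl group sits on O1, N2 keeps its amino group, C5 keeps its hydroxyl group, and N2 is double-bonded to C5.

B: Which bonds have to change, then?

A: C7-O1 forms and C7-N2 breaks. N2-C5 rises to a double bond, and C5-O1 drops to a single bond. At the transition state the reacting atoms C7, N2, C5 and O1 form a ring of four atoms.

B: What would one expect from that, with no calculation at hand?

A: The forecaster pictured the methyl carbon passing between N2 and O1 with partial bonds to both. It reasoned that a methyl group would bring no lone pair or pi system to assist the shift. The forecaster thought the amino group could lend some electron density to the emerging imine. It assumed that such help would soften the shift only modestly. The forecaster concluded that the shift would be a difficult one, and it guessed a value for the barrier.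

B: And where on the path would the top lie?

A: The forecaster expected the product to lie above the reactant. It concluded that the transition state should resemble the product and be late.

B: What about the sequence at the methyl carbon, and the number of stages?

A: The forecaster reasoned that the carbon-nitrogen bond would stretch first, since the nitrogen lone pair should already be aligned with the forming double bond. The oxygen should approach only later. One would expect a single stage through one transition state with no intermediate.

B: Then let us walk the path. Which conventions apply?

A: Unless something else is named, an energy here is an electronic energy at B3LYP-D3(BJ)/def2-SVP in the gas phase, and a barrier is counted from the minimum at the reactant end of the path. By bond order is meant the Wiberg bond order in the IAO basis.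

B: Look at the methyl carbon on the climb. Where does it stand between N2 and O1?

A: 25% into the stretch of the path in which the bonds change, the electronic energy at B3LYP-D3(BJ)/def2-SVP in the gas phase stands at 51.4 kcal/mol above the minimum at the reactant end of the path; C7-O1 is 2.33 Å long (bond order 0.06), C7-N2 is 1.92 Å long (0.77).

B: Next the top of the path. How high is it?

A: The calculation finds a barrier of 75.4 kcal/mol in electronic energy above the minimum at the reactant end of the path at B3LYP-D3(BJ)/def2-SVP in the gas phase. Beside it stands a barrier of 76.4 kcal/mol in electronic energy above the minimum at the reactant end of the path at ωB97M-V/def2-TZVP//B3LYP-D3(BJ)/def2-SVP in the gas phase. The blind forecast of 62.0 kcal/mol for the barrier in electronic energy above the minimum at the reactant end of the path at B3LYP-D3(BJ)/def2-SVP in the gas phase lies 13.4 kcal/mol under the calculated value.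

B: Where on the stretch does that saddle point sit?

A: The transition state lies at 58% of the stretch of the path in which the bonds change. The blind forecast that the transition state would be late does not hold: judged by how far the bond changes have come, the transition state is central.

B: Now the two bonds at the methyl carbon. How do they compare along the stretch?

A: C7-N2 is half changed at 51% of the stretch of the path in which the bonds change. C7-O1 is half changed at 63% of that stretch. The blind forecast that C7-N2 would change before C7-O1 along the path has the numbers leaning in its favour: they put C7-N2 ahead, though not by enough on every measure for a firm call.

B: And the profile as a whole: how many stages does it have?

A: The forecast that the path would run in one stage holds: the path has a single stage.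

B: Past the saddle point, what do the two bonds at the methyl carbon look like?

A: 76% into the stretch of the path in which the bonds change, the electronic energy at B3LYP-D3(BJ)/def2-SVP in the gas phase stands at 67.1 kcal/mol above the minimum at the reactant end of the path; C7-O1 is 1.89 Å long (bond order 0.67), C7-N2 is 2.27 Å long (0.16). At 76% of that stretch the path is not yet at its end: the energy there lies 44.5 kcal/mol above the minimum at the product end of the path. The step carries a reaction energy in electronic energy between the minima at the two ends of the path at B3LYP-D3(BJ)/def2-SVP in the gas phase that comes to 22.6 kcal/mol.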